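Notes to self on this oxetane step. The reactant `C[O:9][C@H:1]1CO[C@H:8]1C` is a four-membered ring holding one oxygen. C1 carries the methoxy oxygen O9 and the hydrogen H1. Its ring neighbour C8 carries a methyl group and is joined to the ring oxygen. On the other side of C1 sits a methylene group, which links back to that same ring oxygen.

The product `C[O+:9]=[C-:1]CO[CH2:8]C` is an open chain. Reading the two drawings against each other: C1-C8 breaks, so the ring opens. C1-H1 breaks and C8-H1 forms, so the hydrogen moves from one carbon to its former neighbour. C8 ends up inside an ethyl group on the ether oxygen. C1 is left with two neighbours only, the methylene carbon and O9, and the drawing writes it with a negative formal charge next to a positive O9. In the whole step, `C[O:9][C@H:1]1CO[C@H:8]1C>>C[O+:9]=[C-:1]CO[CH2:8]C`, the atoms C1, H1 and C8 form a three-membered ring at the transition state, and O9 stands outside that ring.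

What would one expect with only the drawings in hand? The forecaster reasoned that the step, run backwards, is the insertion of a divalent carbon into a bond between carbon and hydrogen. It thought that such an insertion releases much energy over a small barrier. The forward step should then be a steep climb, and the transition state was expected to be late. For the height, the forecaster argued that opening the small ring and the methoxy group on C1 should ease the climb. It reasoned that two bonds are given up for one new bond, so the barrier should lie beyond ordinary thermal reach. For the sequence, the forecaster assumed that an insertion moves the hydrogen first and closes the carbon-carbon bond afterwards. Reversed, C1-C8 should change before C1-H1, with the hydrogen expected to swing over only afterwards. The forecaster pictured a path in two stages around a single saddle point.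

Now along the computed path. Conventions for my own later reading: unless something else is named, an energy here is an electronic energy at B3LYP-D3(BJ)/def2-SVP in the gas phase, and a barrier is counted from the minimum at the reactant end of the path. Also, the charges are IAO charges and the bond orders are of Wiberg's kind, in the IAO basis.

The thing to look at in the opening part of the stretch is the ring bond, set against the two contacts of H1: at 27% of the stretch of the path in which the bonds change the electronic energy at B3LYP-D3(BJ)/def2-SVP in the gas phase is 57.0 kcal/mol above the minimum at the reactant end of the path, with C8-H1 at 1.98 Å (bond order 0.03), C1-H1 at 1.10 Å (0.90), C1-C8 at 2.14 Å (0.71).

Next question: where does the top of the path lie? In the calculation, the transition state lies at 49% of the stretch of the path in which the bonds change. The position: the blind forecast that the transition state would be late does not hold: judged by how far the bond changes have come, the transition state is early.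

How high is that top? The path's own level gives a 68.9 kcal/mol barrier in electronic energy above the minimum at the reactant end of the path at B3LYP-D3(BJ)/def2-SVP in the gas phase. A single-point energy on the same geometry yields a 73.7 kcal/mol barrier in electronic energy above the minimum at the reactant end of the path at ωB97M-V/def2-TZVP//B3LYP-D3(BJ)/def2-SVP in the gas phase. Against the first of these numbers, the blind forecast of 65.0 kcal/mol for the barrier in electronic energy above the minimum at the reactant end of the path at B3LYP-D3(BJ)/def2-SVP in the gas phase was 3.9 kcal/mol too low.

Do the three bonds change one after the other? C1-C8 is half changed at 50% of the stretch of the path in which the bonds change, and C1-H1 is half changed at 55% of that stretch. For the new bond, C8-H1 is half changed at 56% of that stretch. The blind forecast that C1-C8 would change before C1-H1 along the path stays open: the calculation does not settle it. As for the number of phases, the forecast that the path would run in two stages does not hold: along the path the bonds change in one stage.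

What remains is the product end, where the place of H1 and the distance between the two former ring neighbours are worth checking: at 98% of the stretch of the path in which the bonds change the electronic energy at B3LYP-D3(BJ)/def2-SVP in the gas phase is 52.4 kcal/mol above the minimum at the reactant end of the path, with C8-H1 at 1.11 Å (bond order 0.88), C1-H1 at 1.95 Å (0.06), C1-C8 at 2.50 Å (0.06).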